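`CCOC(=O)C[C@@H:4]([CH2:3]C)[O:7][C:2](SC)=[S:6]>>CCOC(=O)C/[CH:4]=[CH:3]\C.CS[C:2](=[O:7])[SH:6]`

`COC(=O)CC[C@@H:4]([CH2:3]C)[O:7][C:2](SC)=[S:6]>>COC(=O)CC/[CH:4]=[CH:3]\C.CS[C:2](=[O:7])[SH:6]`

One class holds both reactions shown: taken from left to right as drawn, either one is a Chugaev elimination.

In the ethoxycarbonyl member and the (methoxycarbonyl)methyl member alike, the left-hand side is one molecule, a xanthate ester: O7 joins C4 to C2, C2 carries a methylsulfanyl group and a double bond to S6, and C4 is bonded to C3, which bears H3 and a methyl group. The right-hand side of each holds two molecules. One is an alkene with its double bond between C3 and C4; the other is built on C2, with O7 doubly bonded to it and S6 carrying the former H3. The H3-S6 bond is new on the right-hand side. The H3-C3 and C4-O7 bonds are gone. C3-C4 rises to a double bond, O7-C2 rises to a double bond, and C2-S6 drops to a single bond. The changed group stands on the methylene carbon bonded to C4: an ethoxycarbonyl group in the ethoxycarbonyl member, a (methoxycarbonyl)methyl group in the (methoxycarbonyl)methyl member. On both sides of each reaction that methylene carbon lies between the group and C4, so the group stands on no atom whose bonds change and next to none.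

The structures of reactants and products were optimised once, at B3LYP-D3(BJ)/def2-SVP, and their harmonic frequencies come from that level too; right-hand side less left-hand side, taken between the separate, relaxed molecules of the two sides: that is either member's reaction energy; only the kind of energy changes; level and medium stay B3LYP-D3(BJ)/def2-SVP and the gas phase; which member has the lower, that is the more negative, reaction energy is said only for differences above 1.0 kcal/mol; the conditions behind a free energy are an ideal gas at 1 atm for each molecule, and 298.15 K; where one molecule becomes two, vibration is traded for the free motion of a further molecule, and the entropy so gained puts the reaction energy in free energy below the electronic one.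

In electronic energy the ethoxycarbonyl member shows a reaction energy of 19.7 kcal/mol, the (methoxycarbonyl)methyl member one of 18.2 kcal/mol; the difference comes to 1.5 kcal/mol, and the lower value belongs to the (methoxycarbonyl)methyl member.

The ethoxycarbonyl member's reaction energy in free energy amounts to 0.1 kcal/mol, the (methoxycarbonyl)methyl member's to -0.5 kcal/mol; neither is named as the lower, since 0.6 kcal/mol is too close to call.

The difference, the (methoxycarbonyl)methyl member's reaction energy less the ethoxycarbonyl member's, is itself a reaction energy: that of a formal exchange, the (methoxycarbonyl)methyl member's reaction run forwards and the ethoxycarbonyl member's run backwards.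

Between electronic energy and free energy the shifts in reaction energy are -19.6 kcal/mol for the ethoxycarbonyl member, -18.7 kcal/mol for the (methoxycarbonyl)methyl member; the difference was -1.5 kcal/mol and becomes -0.6 kcal/mol: a change of 0.9 kcal/mol.

From 141 reactions of this class 124 pairs were formed and counted: this change of the kind of energy shifts a reaction energy by 18.4 kcal/mol and the difference within a pair by 0.6 kcal/mol, median sizes; in eight pairs out of ten the difference changes by at most 1.0 kcal/mol; for the 96 pairs that can be ranked in electronic energy, the ranking in free energy is the same in 85, reversed in none and too close to call in 11; this pair was itself counted for the class.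

In the case of one more pair from this class, estimate the difference in free energy by the one in electronic energy; eight times out of ten the two lie within 1.0 kcal/mol; the ranking is kept in 85 of 96 ranked pairs; single reaction energies are shifted at least twice as much, 18.4 kcal/mol against 0.6 kcal/mol in the median; agreement between the two settings is counted; the accuracy of the harmonic treatment is a separate matter.

The rule, applied to this pair, misses by 0.9 kcal/mol, within the 1.0 kcal/mol allowed; the (methoxycarbonyl)methyl member lies lower in electronic energy, while in free energy no lower member can be named.

How often such an estimate holds was counted on some computed cases of the class; for further cases it may hold less often.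

On the same geometries the more reliable ωB97M-V/def2-TZVP gives electronic reaction energies of +16.3 kcal/mol for the ethoxycarbonyl member and +15.6 kcal/mol for the (methoxycarbonyl)methyl member. In free energy that makes -3.3 kcal/mol for the ethoxycarbonyl member, which is downhill, not uphill.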